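`C[C:7]#[N+:3][CH2-:2].C[C:5]#[C:1]c1cccc(Cl)c1>>C[C:7]1=[N:3][CH2:2][C:1](c2cccc(Cl)c2)=[C:5]1C`

`[CH:7]#[N+:3][CH2-:2].C[C:5]#[C:1]c1cccc(Cl)c1>>C[C:5]1=[C:1](c2cccc(Cl)c2)[CH2:2][N:3]=[CH:7]1`

The two reactions drawn here belong to one class: read from left to right, each is a 1,3-dipolar cycloaddition of a nitrile ylide to an alkyne.

The alkyne partner is the same in both reactions: C5 and C1 are joined by a triple bond, C5 carries a methyl group, and C1 carries a phenyl ring with chlorine in the meta position. The ylide keeps one skeleton in both: a methylene end, C2, with a formal negative charge, is bonded to N3, with a formal positive charge, and N3 is triply bonded to C7. In the methyl member and the hydrogen member alike, two bonds form, C7-C5 and C2-C1, and no bond breaks as drawn. The bond C5-C1, drawn triple in the alkyne, is drawn double in the product. The triple bond between carbon and nitrogen in the ylide also appears as a double bond in the product. The one group that is changed stands on C7: the methyl member has a methyl group there, the hydrogen member a hydrogen atom. This group sits directly on a reacting atom, one end of the new bond C7-C5. Each product is a five-membered ring of four carbon atoms and one nitrogen atom, with two double bonds in the ring. The chlorophenyl ring and the methyl group of the alkyne remain as substituents on that ring, and the formal charges of the ylide are gone.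

A gap is called only where it is larger than 1.0 kcal/mol; one set of geometries, from B3LYP-D3(BJ)/def2-SVP, serves both levels; the zero of both barriers is the separated molecules; the barriers are given in electronic energy, in the gas phase. The methyl member's barrier stands at 6.0 kcal/mol and the hydrogen member's at 7.6 kcal/mol at B3LYP-D3(BJ)/def2-SVP: the two lie 1.6 kcal/mol apart, and the methyl member has the lower barrier. At B3LYP-D3(BJ)/def2-TZVP one finds a barrier of 7.7 kcal/mol for the methyl member and of 9.1 kcal/mol for the hydrogen member, a gap of 1.4 kcal/mol with the methyl member as the lower. The methyl member's barrier moves by +1.7 kcal/mol from B3LYP-D3(BJ)/def2-SVP to B3LYP-D3(BJ)/def2-TZVP, the hydrogen member's by +1.5 kcal/mol; the gap between the two, counted as the hydrogen member's barrier less the methyl member's, changes from +1.6 kcal/mol to +1.4 kcal/mol, by 0.2 kcal/mol. For the 164 pairs counted in this class, which 191 reactions make up, the same change of level moves a barrier by 1.6 kcal/mol in the median and a pair's gap by 0.2 kcal/mol, sizes without sign; eight of ten gaps move by 0.6 kcal/mol or less; 113 of the pairs have a gap that is called at B3LYP-D3(BJ)/def2-SVP: at B3LYP-D3(BJ)/def2-TZVP the order is kept in 101 of these, turned round in none and too close to call in 12; this pair is one of those counted. Turning to a further pair of the class, the gap at B3LYP-D3(BJ)/def2-SVP carries over to B3LYP-D3(BJ)/def2-TZVP as it is, within 0.6 kcal/mol in eight cases of ten; a single barrier is another matter: its median move, 1.6 kcal/mol, is at least twice the gap's, 0.2 kcal/mol; how true either level is lies outside these numbers. For this pair the gap's move is 0.2 kcal/mol: within the 0.6 kcal/mol that covers eight cases of ten; and the order stands: the lower barrier is the methyl member's at B3LYP-D3(BJ)/def2-SVP and at B3LYP-D3(BJ)/def2-TZVP.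

How often such an estimate holds was counted on some computed cases of the class; for further cases it may hold less often.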